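Every bond stays in place across this step, and the start and the end share one drawing: `FC(F)(Oc1[cH:6][c:2]([c:1](cc1)-[n:10]1ncn[cH:8]1)-[c:3]1[n:5]nc2[n:4]1[n:9]c(cc2)-c1cc(OC)c(OC)cc1)F`. You asked how the phenyl ring gets past the fused bicycle, and how much that costs. The moving part is that phenyl ring, which carries the triazole on C1 and sits on C3 of the bicycle through the C2-C3 bond. The step is the passage of two joined aromatic rings through a common plane. Read the surroundings of that bond first, one side at a time. Of the four atoms beside the axis, C6 bears a hydrogen, C1 bears an aryl ring, N5 is bare and N4 belongs to a fused ring. Going through the plane brings C1 past N5 and C6 past N4. A neural network potential named OrbMol v2 provided both geometries and energies.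

A forecaster, working from the drawing alone, took H6 on C6 as the harmless side: in the flat form it pointed into the pocket near the lone pair of N9, a mildly attractive contact, if slightly compressed. The cost was placed on the other side, where the triazole on C1 had to pass the lone pair of N5, with its edge atoms pressing on N5, the nitrogen lone pairs repelling each other, and C1 and C2 splaying outward. The forecaster therefore pictured a clearly twisted minimum, like a crowded biaryl, though less so than one with real groups on both sides of the bicycle. Remaining conjugation was thought to hold the phenyl ring back from perpendicular. The triazole, lying partly face-on over the electron-poor bicycle, was seen as an attractive stacking lost on flattening, which added to the barrier. The bare N5 was judged to keep that barrier moderate.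

Here is what the calculation found, following the ring as it turns. Hold the forecast beside each number as you go. The angle between the two ring planes goes from about 40° at the start to 2° at the saddle point and to about 40° at the end. The guess for the twist at the start, 55°, lay about 15° too wide. The dihedral angle C1-C2-C3-N4 is -179° at the saddle point. Now look at both edges of the passage. Where C1 passes N5, the nearest approach is N10···N5 at 2.75 Å. Where C6 passes N4, H6···N9 closes to 2.17 Å at the saddle point. C1-N10 turns as well on the way. C2-C3 is 1.47 Å at all three points. The potential approximates ωB97M-V with def2-TZVPD. Now to the energies. Barriers count from the starting form, as gas-phase electronic energy, save where noted. The turn crosses a saddle point 1.8 kcal/mol above the start in electronic energy and carries a barrier of 3.2 kcal/mol in free energy at 298 K, low modes after Grimme. The path began from a single starting conformer. The guess for the barrier in electronic energy, 7.0 kcal/mol, ended up 5.2 kcal/mol too high. The end minus the start comes to 0.1 kcal/mol in electronic energy, and the two count as level. In free energy at 298 K the end lies at 0.6 kcal/mol against the start. Only this passage was computed, not the one that brings C1 past N4.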